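What could the forecaster see, and what not? The structures, the bonds that change, the level and the medium lay open to it, and no number of the calculation did. The reaction as drawn is `O=c1o[cH:7][cH:3][c:8](-c2ccccc2)[cH:5]1.CO[C:2]#[CH:1]>>CO[C:2]1=[CH:1][C@@H:7]2OC(=O)[C@H:5]1[C:8](c1ccccc1)=[CH:3]2`.

The step drawn here, read from left to right, is a Diels-Alder reaction of a 2-pyrone with an alkyne.

Which atoms take part? Partner A is `O=c1[cH:5][c:8](-c2ccccc2)[cH:3][cH:7]o1`, which bears C3, C5, C7 and C8, and partner B is `[CH:1]#[C:2]OC`, which bears C1 and C2. Partner A has a ring of six atoms. The ring oxygen stands on C7, the carbonyl carbon of the lactone stands on C5, and C8 bears the phenyl group. In partner B, C2 bears the methoxy group. Two bonds form, C5-C2 and C7-C1. The C2-C1 triple bond drops to a double bond. C5-C8 and C3-C7 drop to single bonds, while C8-C3 rises to a double bond.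

How should the two new bonds compare? The forecaster reasoned that the lactone carbonyl would drain electron density from the four carbons of the diene. It thought the ring oxygen would make C7 the poorest end, and it expected the methoxy group to push density onto C1. The forecaster concluded that C1 should pair best with C7. It expected C7-C1 to be the short distance at the transition state and C5-C2 the long one. The phenyl group near C5 and the methoxy group on C2 should both meet at that long contact, in the forecaster's view.

How high should the barrier be? The forecaster argued that disrupting the delocalized ring and bending the linear alkyne should be costly, and that the pairing of a rich end with a poor end should lower the cost.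

Where on the path should the transition state stand? The forecaster pictured one bond advanced and the other still long, with the ring partly deformed. It concluded that the transition state should sit midway along the path.

What does the saddle point look like? The calculation finds a single imaginary frequency of 512i cm-1. The path runs in one stage. The optimised structure has C5-C2 measuring 2.22 Å at the transition state. The forecast of 2.50 Å for C5-C2 is 0.28 Å longer than the calculated value. Its partner bond comes with C7-C1 measuring 2.28 Å. The forecast of 2.15 Å for C7-C1 is 0.13 Å shorter than the calculated value and counts as a hit. Even so, the guess that C7-C1 would be the short distance and C5-C2 the long one does not hold. The product end of the path has C5-C2 measuring 1.52 Å at the product end of the path and C7-C1 measuring 1.52 Å.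

How far have the bonds come at that point? For this question, charges are IAO charges and bond orders are Wiberg bond orders in the IAO basis, at B3LYP-D3(BJ)/def2-SVP. The two new contacts show a C5-C2 bond order of 0.30 at the transition state and a C7-C1 bond order of 0.30. The alkyne unit has a C2-C1 bond order of 2.37. The ring of partner A has a C8-C3 bond order of 1.37, a C5-C8 bond order of 1.36 and a C3-C7 bond order of 1.41. On average the two forming bonds stand at 31% of their change in bond order. The blind forecast that the transition state would be central does not hold: this is an early transition state. C5-C2 and C7-C1 are about equally far along at the transition state.

What does the step cost, and what comes back? What follows is electronic energy at ωB97M-V/def2-TZVP on geometries from B3LYP-D3(BJ)/def2-SVP in the gas phase wherever nothing else is named, with each barrier counted from the complex of the two partners. On the shapes of the two partners, the electronic distortion energy of partner A at B3LYP-D3(BJ)/def2-SVP in the gas phase, 17.3 kcal/mol, is larger than that of partner B, 14.4 kcal/mol. Against that stands an electronic interaction energy of -14.2 kcal/mol between the two distorted partners at the transition state at B3LYP-D3(BJ)/def2-SVP in the gas phase. For the frontier orbitals, the gap from the HOMO of partner A to the LUMO of partner B at B3LYP-D3(BJ)/def2-SVP, 7.9 eV, is larger than the gap from the HOMO of partner B to the LUMO of partner A at B3LYP-D3(BJ)/def2-SVP, 4.5 eV. The path as a whole carries a reaction energy in electronic energy between the minima at the two ends of the path at ωB97M-V/def2-TZVP//B3LYP-D3(BJ)/def2-SVP in the gas phase that comes to -43.9 kcal/mol.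

How high is the climb, then? One figure from the calculation is a 17.4 kcal/mol barrier in electronic energy above the separated molecules at B3LYP-D3(BJ)/def2-SVP in the gas phase. The figure for the question put here is a 28.1 kcal/mol barrier in electronic energy above the complex of the two partners at ωB97M-V/def2-TZVP//B3LYP-D3(BJ)/def2-SVP in the gas phase. The blind forecast of 23.0 kcal/mol for the barrier in electronic energy above the complex of the two partners at ωB97M-V/def2-TZVP//B3LYP-D3(BJ)/def2-SVP in the gas phase lies 5.1 kcal/mol under the calculated value.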